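The open chain of three nitrogen atoms in `C/[N:3]=[N+:2](\C)[N-:6]C(=O)C(F)(F)F` has a methyl group on N3, a second methyl group on the central N2 and a trifluoroacetyl group on N6. As drawn, N3 and N2 share a double bond, N2 bears the formal positive charge and N6 the formal negative charge, and the carbonyl carbon of the trifluoroacetyl group stands directly on N6. The other molecule, `[CH:5]1=[CH:9]C1`, is a three-membered ring of carbon atoms: C9 and C5 share the double bond, each bears one hydrogen, and a methylene group bridges them. Written with labels, the reaction is `C/[N:3]=[N+:2](\C)[N-:6]C(=O)C(F)(F)F.C1[CH:9]=[CH:5]1>>C[N:3]1[N:2](C)[N:6](C(=O)C(F)(F)F)[C@H:5]2C[C@@H:9]12`. N3 bonds to C9 and N6 bonds to C5, so two bonds form. N3-N2 drops to a single bond, and C9-C5 drops to a single bond. In the product all three nitrogen atoms are neutral as drawn, and a five-membered ring of N3, N2, N6, C5 and C9 is fused to the three-membered ring. On the endo path the reacting atoms form a ring of five atoms at the transition state.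

Both paths form N3-C9 and N6-C5. They go by the names endo and exo, and their products are drawn as `C[N:3]1[C@@H:9]2C[C@@H:5]2[N:6](C(=O)C(F)(F)F)[N:2]1C` on the endo path and `C[N:3]1[C@H:9]2C[C@H:5]2[N:6](C(=O)C(F)(F)F)[N:2]1C` on the exo path. These two products are mirror images, and each path gives both. The forecaster reasoned that nonbonded contacts at the transition state would decide between the paths. In the endo geometry the methyl group on N2 should be forced close to the methylene group of the three-membered ring. The forecaster argued that no attractive contact would offset this repulsion. On the exo path the small hydrogens on C5 and C9 should face the nitrogen chain, and the forecaster judged that they would cause no serious repulsion. The forecaster expected that the exo path would have the lower barrier.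

For the energies, barriers are counted from the separated molecules; unless something else is named they are given in electronic energy, in the gas phase, at ωB97M-V/def2-TZVP//B3LYP-D3(BJ)/def2-SVP. The blind forecast that the exo path would have the lower barrier does not hold: the barrier in electronic energy above the separated molecules at ωB97M-V/def2-TZVP//B3LYP-D3(BJ)/def2-SVP in the gas phase on the endo path, 4.2 kcal/mol, and that on the exo path, 4.7 kcal/mol, are about the same. How wide is the gap between the two saddle points? The barrier in electronic energy above the separated molecules at ωB97M-V/def2-TZVP//B3LYP-D3(BJ)/def2-SVP in the gas phase of the exo path and that of the endo path lie 0.5 kcal/mol apart, which counts as about the same. For the fork as a whole, the endo path and the exo path lie too close to name a winner.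

The structures of the two saddle points come next. For these structures, by bond order is meant the Wiberg bond order in the IAO basis, by charge the IAO charge, at B3LYP-D3(BJ)/def2-SVP. How far have the two new bonds come at these points? The transition state is early in both paths. At the endo transition state, N3-C9 and N6-C5 are about equally far along. The two paths are about the same in the share of its change in bond order that N3-C9 has made, the share of its change in bond order that N6-C5 has made, the charge on N6 and the charge on C5, all at the transition state.

What remains to compare is N3, the nitrogen atom with the methyl group that bonds to C9. The charge on N3 at the endo transition state, -0.20 e, is more negative than that at the exo transition state, -0.16 e. At C9, the carbon end of that new bond, the calculation has -0.14 e on C9 at the endo transition state beside -0.16 e on C9 at the exo transition state.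

A second pair of barriers comes from the method used for the geometries: the barrier in electronic energy above the separated molecules at B3LYP-D3(BJ)/def2-SVP in the gas phase on the endo path, -1.9 kcal/mol, and that on the exo path, -2.7 kcal/mol, are about the same. The two products stand at the end of the two paths, and for them the reaction energy in electronic energy between the separate, relaxed molecules of the two sides at ωB97M-V/def2-TZVP//B3LYP-D3(BJ)/def2-SVP in the gas phase on the endo path, -65.4 kcal/mol, and that on the exo path, -65.4 kcal/mol, are about the same.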